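Bonds to make and break, labels as drawn here: `CC(=O)[N-:4][N+:9](C)=[CH2:3].COB(OC)[C:6]#[CH:5]>>COB(OC)[C:6]1=[CH:5][N:4](C(C)=O)[N:9](C)[CH2:3]1`. As drawn, from left to right, this step is a 1,3-dipolar cycloaddition of an azomethine imine to an alkyne. New on the product side are C3-C6 and N4-C5. Two bonds form, and no bond breaks as drawn. C3-N9 drops to a single bond. C6-C5, a triple bond in the alkyne, is a double bond in the product. Now the molecules, one by one. The azomethine imine `[CH2:3]=[N+:9](C)[N-:4]C(C)=O` has an open chain of C3, N9 and N4. C3 is a methylene end, double-bonded to N9. N9 carries a methyl group and the formal positive charge. N4 carries the formal negative charge and an acetyl group. The alkyne `[CH:5]#[C:6]B(OC)OC` is terminal: C5 has one hydrogen, and C6 carries a boron atom with two methoxy groups on it. The product `COB(OC)[C:6]1=[CH:5][N:4](C(C)=O)[N:9](C)[CH2:3]1` has no formal charges and contains a five-membered ring with two adjacent nitrogens and one carbon-carbon double bond. The new C3-C6 bond joins the methylene carbon to the boron-bearing carbon. The new N4-C5 bond joins the acetyl-bearing nitrogen to the alkyne carbon with the hydrogen. Electronic energies in the gas phase are used throughout; by reaction energy is meant the difference between the separate, relaxed molecules of the two sides; one set of geometries, optimised at B3LYP-D3(BJ)/def2-SVP, serves both levels. This step's reaction energy reads -59.2 kcal/mol at M06-2X/def2-TZVP and -61.3 kcal/mol at ωB97M-V/def2-TZVP, a shift of -2.1 kcal/mol. Over 137 counted steps of this class, the shift has its median at -3.2 kcal/mol; -4.0 kcal/mol to -2.5 kcal/mol holds eight of ten; among those counted, this step lies over that span. For a further step of this class, take 3.2 kcal/mol off its reaction energy at M06-2X/def2-TZVP to estimate the one at ωB97M-V/def2-TZVP; the margin is 0.8 kcal/mol, that span's farthest reach from its median; it is the shift's spread that the margin measures: how near either level comes to the true value is another matter. Applied to this step, the rule turns -59.2 kcal/mol into -62.4 kcal/mol (less 3.2 kcal/mol), against -61.3 kcal/mol at ωB97M-V/def2-TZVP, a gap of 1.1 kcal/mol, outside the margin.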